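A: The forecaster saw the two structures, the bonds that change, the level and the medium, and it saw no number of the calculation.

B: Then give me the structures.

A: The step as drawn is `CC(C)(C)OC(=O)C[S:5][O:3][CH2:9][C:1]#[CH:2]>>CC(C)(C)OC(=O)C[S@@:5]([CH:2]=[C:1]=[CH2:9])=[O:3]`.

B: Read the left side for me.

A: An ester group is attached through a methylene to S5. S5 is bonded to O3, O3 to the methylene carbon C9, and C9 to C1, which carries a triple bond to the terminal carbon C2.

B: And the right side?

A: S5 now holds C2 and a double bond to O3, and C2, C1 and C9 form an allene with a methylene end. So C2-S5 forms and C9-O3 breaks, while O3-S5 and C1-C9 each rise to a double bond and C2-C1 drops to a double bond. The reacting atoms S5, O3, C9, C1 and C2 form a ring of five atoms at the transition state.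

A: The step drawn here, read from left to right, is a [2,3]-sigmatropic rearrangement of a propargylic sulfenate to an allenyl sulfoxide.

B: What did the forecaster make of that?

A: The forecaster reasoned that the electrons would move in a closed loop with no charges created, and that the process would be smooth.

B: And the driving force?

A: The forecaster argued that the very strong sulfur-oxygen bond of the sulfoxide would make the step clearly exothermic. From that exothermicity it expected an early transition state.

B: What would that mean for the two bonds?

A: The forming C2-S5 should still be long at the transition state, and the breaking C9-O3 should be stretched only modestly.

B: And the height of the barrier?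

A: The forecaster judged that the exothermicity and the weak oxygen-sulfur bond would keep it from being high.

B: Now the calculation. How high is the climb?

A: Energies are given in electronic energy at ωB97X-D/def2-TZVP//B3LYP-D3(BJ)/def2-SVP in the gas phase, unless something else is named, and a barrier is counted from the minimum at the reactant end of the path. The calculation gives a barrier of 23.3 kcal/mol in electronic energy above the minimum at the reactant end of the path at ωB97X-D/def2-TZVP//B3LYP-D3(BJ)/def2-SVP in the gas phase. The blind forecast of 18.0 kcal/mol for the barrier in electronic energy above the minimum at the reactant end of the path at ωB97X-D/def2-TZVP//B3LYP-D3(BJ)/def2-SVP in the gas phase was 5.3 kcal/mol too low.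

B: And where does the path end?

A: The step comes out at a reaction energy of -5.5 kcal/mol in electronic energy between the minima at the two ends of the path at ωB97X-D/def2-TZVP//B3LYP-D3(BJ)/def2-SVP in the gas phase. The path has a single stage. The saddle point carries a single imaginary frequency of 303i cm-1.

B: Take the forming bond next.

A: The optimised structure has C2-S5 at 2.30 Å at the transition state. The forecast of 2.45 Å for C2-S5 was 0.15 Å too long, which counts as a hit. The path ends with C2-S5 at 1.83 Å at the product end of the path.

B: The breaking bond?

A: It goes from C9-O3 at 1.43 Å at the reactant end of the path to C9-O3 at 1.92 Å at the transition state. The forecast of 1.92 Å for C9-O3 was exactly right, which counts as a hit.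

B: That leaves the electrons. What do the bond orders say?

A: The bond orders are of Wiberg's kind, in the IAO basis and the charges are IAO charges, at B3LYP-D3(BJ)/def2-SVP. The saddle point shows C2-S5 with a bond order of 0.41 at the transition state and C9-O3 with a bond order of 0.45. Alongside them stand C1-C9 with a bond order of 1.43, O3-S5 with a bond order of 1.15 and C2-C1 with a bond order of 2.36.

B: How far have the two drawn bonds travelled?

A: C2-S5 stands at 49% of its change in bond order, and C9-O3 stands at 53% of its change in bond order. The structure has a synchronicity of 0.96 at the transition state.

B: And the look of the transition state?

A: The blind forecast that the transition state would be early does not hold: this is a central transition state.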